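`C[C:5](=O)[O:7]/[CH:4]=[N:1]/c1ccc(C(F)(F)F)cc1>>C[C:5](=O)[N:1](c1ccc(C(F)(F)F)cc1)[CH:4]=[O:7]`

`CC(C)/[N:1]=[CH:4]/[O:7][C:5](C)=O>>CC(C)[N:1]([C:5](C)=O)[CH:4]=[O:7]`

The two reactions shown share their class: either one, taken from left to right as drawn, is a Mumm rearrangement.

The single change between the two structures lies on N1: the 4-(trifluoromethyl)phenyl member carries a 4-(trifluoromethyl)phenyl group there, the isopropyl member an isopropyl group. On the left-hand side of each reaction stands one molecule, in which N1 is joined by a double bond to C4. C4 bears one hydrogen and O7, and O7 is bonded to C5, the carbonyl carbon of an acetyl group. The right-hand side also holds one molecule, an isomer of the left-hand one. Here N1 carries three carbon substituents: the varied group, the acetyl group through C5, and a formyl group made up of C4 and O7. The bond changes are the same in both members. N1-C5 is a new bond on the right-hand side, and O7-C5 is lost. C4-O7 rises to a double bond, and C4-N1 drops to a single bond. The varied group is bonded directly to N1 on both sides: it sits on an atom whose bonds change. In the 4-(trifluoromethyl)phenyl member N1 is attached to a ring carbon, and the trifluoromethyl group stands on the opposite ring carbon, further off from N1, C4 and C5. In the isopropyl member N1 is attached to the central carbon of the group, which bears two methyl groups.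

What is compared throughout is the electronic reaction energy in the gas phase; structures are not part of the comparison: reactants and products are those optimised at B3LYP-D3(BJ)/def2-SVP for both levels; a difference of 1.0 kcal/mol or less is too close to call; above that, the lower reaction energy is the more negative or less positive one; right-hand side less left-hand side, taken between the reactant and the product, each at its lowest located minimum: that is either member's reaction energy.

The reaction energies at M06-2X/def2-TZVP are -9.3 kcal/mol (the 4-(trifluoromethyl)phenyl member) and -13.2 kcal/mol (the isopropyl member); the two differ by 3.9 kcal/mol, with the isopropyl member the lower.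

At ωB97M-V/def2-TZVP, -10.7 kcal/mol is computed as the reaction energy of the 4-(trifluoromethyl)phenyl member, -13.5 kcal/mol as that of the isopropyl member: the isopropyl member is lower in reaction energy by 2.8 kcal/mol.

The difference, the isopropyl member's reaction energy less the 4-(trifluoromethyl)phenyl member's, is itself a reaction energy: that of a formal exchange, the isopropyl member's reaction run forwards and the 4-(trifluoromethyl)phenyl member's run backwards.

As the level changes, the 4-(trifluoromethyl)phenyl member's reaction energy shifts by -1.4 kcal/mol, the isopropyl member's by -0.3 kcal/mol; that takes the difference from -3.9 kcal/mol to -2.8 kcal/mol: a change of 1.1 kcal/mol.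

For 136 pairs from 109 reactions of the class, a reaction energy shifts by 0.3 kcal/mol in the median, a difference by 0.2 kcal/mol (sizes only); eight in ten differences change by 1.0 kcal/mol at most; a lower member is named at M06-2X/def2-TZVP in 103 pairs; at ωB97M-V/def2-TZVP that member stays lower in 102, gives way in none, and the call is too close in 1; this pair was itself counted.

If a further pair from the class is to be judged, carry the difference at M06-2X/def2-TZVP over unchanged; eight times out of ten the difference at ωB97M-V/def2-TZVP lies within 1.0 kcal/mol of that; in 102 of the 103 ranked pairs the lower member stays the same; one reaction energy alone shifts by 0.3 kcal/mol in the median, more than the 0.2 kcal/mol of a difference but short of double; the 1.0 kcal/mol reflects how the differences scatter, not how accurate either level is.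

The rule, applied to this pair, misses by 1.1 kcal/mol, outside the 1.0 kcal/mol allowed; the ranking is the same both times: the isopropyl member lies lower at M06-2X/def2-TZVP and at ωB97M-V/def2-TZVP.

How often such an estimate holds was counted on some computed cases of the class; for further cases it may hold less often.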